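`CCOc1ccc(-[n:3]2[n:9][n:7][c:1](C)[n:4]2)cc1`

C1-N7 and N3-N9 have to be broken, and no bond between unconnected atoms has to be made, as you can read from `CCOc1ccc(-[n:3]2[n:9][n:7][c:1](C)[n:4]2)cc1>>CCOc1ccc([N-:3][N+:4]#[C:1]C)cc1.[N:9]#[N:7]`. The step drawn here, read from left to right, is a loss of dinitrogen from a 2,5-disubstituted tetrazole to a nitrile imine.

What do you have on the left? One neutral molecule, built around a ring of five atoms: four nitrogens, N3, N9, N7 and N4, and one carbon, C1. Walk round it with me: N3 is joined to N9, N9 to N7, N7 to C1, C1 to N4, and N4 closes the ring on N3. Notice that the carbon sits between N7 and N4, while N3 and N4 are direct neighbours.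

What sits on this ring? C1 carries a methyl group. N3 carries a benzene ring, and that benzene ring has an ethoxy group para to N3. N9, N7 and N4 carry no substituent at all.

Now cut the ring. Break C1-N7 and N3-N9, and the five-membered ring comes apart at two places, so you get two fragments: N9 with N7, and N4 with its neighbours N3 and C1. Which other bonds change? C1-N4 rises to a triple bond, and N9-N7 rises to a triple bond.

And what is new on the right? One product is dinitrogen, made of N9 and N7 alone. The other is an open chain in which N4 bears a formal positive charge and N3 a formal negative charge. The methyl group stays on C1, and the ethoxyphenyl group stays on N3.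

In this class one molecule passes through the saddle point; level, geometries and harmonic frequencies: B3LYP-D3(BJ)/def2-SVP, gas phase; both barriers count from the reactant at its lowest located minimum. Vibrations keep half a quantum each even at absolute zero: the zero-point energy; its change on the way to the saddle point goes into the barrier. In electronic energy 40.1 kcal/mol, with zero-point energy 36.4 kcal/mol: this reaction's correction comes to -3.7 kcal/mol. 197 reactions counted for the class: a median correction of -3.7 kcal/mol, four in five between -3.9 kcal/mol and -3.6 kcal/mol. For a further reaction of the class: its electronic barrier less 3.7 kcal/mol, margin 0.2 kcal/mol: enough in at least four of five counted reactions. Here: 40.1 kcal/mol less 3.7 kcal/mol leaves 36.4 kcal/mol, against 36.4 kcal/mol computed: 0.0 kcal/mol apart, inside the margin.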